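`[CH:9]#[N+:4][CH2-:6].FC(F)(F)OC[C:8]#[CH:2]>>FC(F)(F)OC[C:8]1=[CH:2][CH2:6][N:4]=[CH:9]1`

`[CH:9]#[N+:4][CH2-:6].c1ccc(CC[C:8]#[CH:2])cc1>>c1ccc(CC[C:8]2=[CH:2][CH2:6][N:4]=[CH:9]2)cc1`

As drawn, from left to right, either reaction is a 1,3-dipolar cycloaddition of a nitrile ylide to an alkyne.

Both the trifluoromethoxy member and the benzyl member start from the same nitrile ylide. In this molecule C9 carries one hydrogen and is triply bonded to N4, which bears the formal positive charge. N4 is singly bonded to the methylene carbon C6, which bears the formal negative charge. The other partner in each case is a terminal alkyne: C2 carries the terminal hydrogen, and C8 carries the side chain. In both members two bonds form, C9-C8 and C6-C2, and no bond breaks as drawn. C8-C2 is drawn triple in the alkyne and double in the product. The atom joined to C8 is a methylene carbon in both alkynes. The one group that is changed stands on this methylene carbon: a trifluoromethoxy group in the trifluoromethoxy member, a benzyl group in the benzyl member. This group sits not on an atom that gains a bond but on an atom next to one. Each product holds a five-membered ring with one nitrogen atom. The ring runs C8, C2, C6, N4, C9, with double bonds from C8 to C2 and from N4 to C9, and the side chain stays on C8.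

For either member a barrier is the height above the separated molecules; both levels use one set of geometries, optimised at B3LYP-D3(BJ)/def2-SVP; which barrier is the lower is said only for gaps over 1.0 kcal/mol; every barrier below is an electronic energy in the gas phase. At B3LYP-D3(BJ)/def2-SVP one finds a barrier of 2.9 kcal/mol for the trifluoromethoxy member and of 5.4 kcal/mol for the benzyl member; between the two lies a gap of 2.5 kcal/mol, the trifluoromethoxy member being the lower. At ωB97M-V/def2-TZVP the barrier is 5.2 kcal/mol for the trifluoromethoxy member and 8.0 kcal/mol for the benzyl member; between the two lies a gap of 2.8 kcal/mol, the trifluoromethoxy member being the lower. Set against B3LYP-D3(BJ)/def2-SVP, ωB97M-V/def2-TZVP moves the trifluoromethoxy member's barrier by +2.3 kcal/mol and the benzyl member's by +2.6 kcal/mol; the benzyl member's barrier less the trifluoromethoxy member's makes a gap of +2.5 kcal/mol before the change and of +2.8 kcal/mol after, a move of 0.3 kcal/mol. Across 136 counted pairs of 153 reactions in this class, barriers move by 2.8 kcal/mol in the median, gaps by 0.5 kcal/mol, each taken without its sign; in eight of ten pairs the gap moves by 0.7 kcal/mol at most; of the 99 pairs whose gap is called at B3LYP-D3(BJ)/def2-SVP, the order at ωB97M-V/def2-TZVP is the same in 71, the reverse in none and too close to call in 28; the count takes in this pair too. When a further pair of the class is taken up, carry the gap over from B3LYP-D3(BJ)/def2-SVP to ωB97M-V/def2-TZVP unchanged and allow 0.7 kcal/mol, which covers eight cases of ten; the barriers themselves move at least twice as far: 2.8 kcal/mol in the median against 0.5 kcal/mol; what is counted is what the change of level does to a pair's gap, not the error of either level. With 0.3 kcal/mol, the move of this pair's gap lies within the allowance of 0.7 kcal/mol; the order of the two holds, with the trifluoromethoxy member the lower at B3LYP-D3(BJ)/def2-SVP as at ωB97M-V/def2-TZVP.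

How often such an estimate holds was counted on some computed cases of the class; for further cases it may hold less often.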